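Let us put on the board what the forecaster could see, and what not. It had the two drawings, the list of bonds that change, the method and the medium. It had no length, no bond order and no energy from any calculation.

The whole step is `[H]/[N:9]=[C:5](/C=C)[CH:4](O)[CH2:2][NH2:3]>>C=C/[C:5]([NH2:9])=[CH:4]\O.[NH:3]=[CH2:2]`. The reactant `[H]/[N:9]=[C:5](/C=C)[CH:4](O)[CH2:2][NH2:3]` carries an imine nitrogen N9 on C5, a hydroxyl group on C4, and a methylene carbon C2 that bears the amino nitrogen N3 with its hydrogen H3. On the product side we have two molecules, `C=C/[C:5]([NH2:9])=[CH:4]\O` and `[NH:3]=[CH2:2]`. Reading one drawing against the other: N9-H3 forms, N3-H3 breaks, C4-C2 breaks. C2-N3 rises to a double bond, C4-C5 rises to a double bond, and C5-N9 drops to a single bond. The six reacting atoms N9, C5, C4, C2, N3 and H3 form a ring at the transition state.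

Now the forecaster's reasoning, briefly. For the barrier, the forecaster reasoned from related cleavages in which a hydrogen on oxygen goes to a carbonyl oxygen. It reasoned that an amine should give up its hydrogen less readily than a hydroxyl group would. It thought that the imine nitrogen, being more basic, should take the hydrogen more readily. The forecaster argued that the hydroxyl group on C4 should help the double bond that develops there. It expected these influences to leave the barrier close to that of the oxygen cases.

For the look of the transition state, the forecaster assumed that the fragmentation would cost energy, and it concluded that the transition state should therefore be late. For a hydrogen between two nitrogens in such a ring, it expected a position near the middle. It reasoned that the energy cost and the basic imine should shift H3 toward N9, so that N9-H3 would be the shorter contact and N3-H3 the longer one.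

That is the forecast, and we turn to the saddle point itself.

The RGD1 data set gives the saddle point and the energies: electronic energies at B3LYP-D3/TZVP in the gas phase, each side as the set optimised it, each molecule on its own. Ours, on the set's geometries, are the bond orders (Wiberg, IAO basis) and the IAO charges, at B3LYP-D3(BJ)/def2-SVP. The set assigned the saddle point to this reaction with a trained classifier, and it reports no path followed from it at a DFT level.

We begin with the hydrogen, and the optimised saddle point has N9-H3 measuring 1.40 Å at the transition state. On this forming bond, the forecast of 1.22 Å for N9-H3 came out 0.18 Å too short. On the other side of H3 we find N3-H3 measuring 1.21 Å. The forecast of 1.40 Å for N3-H3 came out 0.19 Å too long. Setting the two contacts side by side, N9-H3 at the transition state, 1.40 Å, is longer than N3-H3, 1.21 Å.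

The carbon-carbon bond comes next on our board. The same structure shows C4-C2 measuring 2.34 Å at the transition state, and with it goes a bond order of 0.31 for C4-C2. For the two bonds that break, the bond order of C4-C2 at the transition state, 0.31, is smaller than that of N3-H3, 0.55.

How far has each bond come? In shares of the change in bond order: N9-H3 has made 39% of its change in bond order at the transition state, and N3-H3 has made 41% of its change in bond order. For the skeleton, C4-C2 has made 67% of its change in bond order. C4-C2 is further along than N3-H3 at the transition state, and at the transition state, N9-H3 is less advanced than C4-C2. The three bonds that only change their order give a bond order of 1.49 for C2-N3 at the transition state, a bond order of 1.37 for C4-C5 and a bond order of 1.35 for C5-N9. As for the whole picture, on average the three forming and breaking bonds stand at 49% of their change in bond order. Where that places the saddle point: the blind forecast that the transition state would be late does not hold: the transition state is central.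

The energies remain. Between the reactant and the two products the data set has a reaction energy that comes to 26.9 kcal/mol. For the way back there is a reverse barrier above the separate products that comes to 21.7 kcal/mol. In the forward direction we write down a barrier of 48.5 kcal/mol above the reactant. Against that number, the blind forecast of 38.0 kcal/mol for the barrier came out 10.5 kcal/mol too low.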